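I begin at the reactant end, with every bond as drawn. Here is the whole step: `CC(C)(C)[C@@H:8]([C:5](C)=[O:7])[SiH3:4]>>CC(C)(C)/[CH:8]=[C:5](\C)[O:7][SiH3:4]`. I take the left side atom by atom. C8 is the centre of the reactant. It carries one hydrogen, a tert-butyl group and the silyl group around Si4, and it is joined to C5. C5 is a ketone carbon: it holds a methyl group and a double bond to O7. Four different groups sit on C8, so C8 is a stereocentre. Si4 has three hydrogens and one bond to carbon.

Now the right side. Si4 is bonded to O7. C8 keeps its hydrogen and its tert-butyl group. C5 keeps its methyl group. C8 and C5 are joined by a double bond, so C8 is a stereocentre no longer.

The step drawn here, read from left to right, is a 1,3-shift of a silyl group from carbon to oxygen.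

I write down what the two drawings demand. Si4-O7 forms. Si4-C8 breaks. C8-C5 rises to a double bond. C5-O7 drops to a single bond. The tert-butyl group and the methyl group keep their bonds as drawn.

I fix my terms now. For the energies, barriers are counted from the minimum at the reactant end of the path; unless something else is named they are given in electronic energy, in the gas phase, at B3LYP-D3(BJ)/def2-SVP. For the bonds, by bond order is meant the Wiberg bond order in the IAO basis.

I keep my eyes on Si4, the atom that moves. How far does it stand from O7 and from C8 partway over? At 50% of the stretch of the path in which the bonds change the electronic energy at B3LYP-D3(BJ)/def2-SVP in the gas phase is 28.6 kcal/mol above the minimum at the reactant end of the path, with Si4-O7 at 1.96 Å (bond order 0.39), Si4-C8 at 2.20 Å (0.52).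

Where does the transition state lie? The transition state lies at 56% of the stretch of the path in which the bonds change.

How high is it? The calculation finds a barrier in electronic energy above the minimum at the reactant end of the path at B3LYP-D3(BJ)/def2-SVP in the gas phase that comes to 29.3 kcal/mol. Right beside that stands a barrier in electronic energy above the minimum at the reactant end of the path at ωB97M-V/def2-TZVP//B3LYP-D3(BJ)/def2-SVP in the gas phase that comes to 25.3 kcal/mol.

Is this transition state early, central or late? Judged by how far the bond changes have come at the transition state, 54% on average (under 40% early, over 60% late), the transition state is central; the per cent of the stretch says where it lies on the way, which is another measure. The path runs in one stage.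

I go back to Si4 once more. What remains of Si4-C8, and what has Si4-O7 become, near the close of the stretch? At 97% of the stretch of the path in which the bonds change the electronic energy at B3LYP-D3(BJ)/def2-SVP in the gas phase is 10.5 kcal/mol above the minimum at the reactant end of the path, with Si4-O7 at 1.72 Å (bond order 0.75), Si4-C8 at 2.64 Å (0.05).

At 97% of that stretch the path is not yet at its end: the energy there lies 15.0 kcal/mol above the minimum at the product end of the path. I note a reaction energy in electronic energy between the minima at the two ends of the path at B3LYP-D3(BJ)/def2-SVP in the gas phase that comes to -4.5 kcal/mol.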